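Question: how high is the barrier for the addition of `N#C/C=C/C#N` to `Brc1ccco1`, and what do other levels of theory and media make of that figure?

Start with the groups on the reacting atoms. In `Br[c:3]1o[cH:9][cH:2][cH:7]1` the five-membered ring holds one oxygen, which is bonded to both C3 and C9. C3 carries the bromine and C9 carries a hydrogen. C7 and C2 lie between them, each with one hydrogen. In `N#C/[CH:1]=[CH:5]/C#N` the carbons C1 and C5 share a double bond, and each bears one cyano group, the two groups being trans. In the product `N#C[C@H:1]1[C@@:3]2(Br)O[C@H:9]([CH:2]=[CH:7]2)[C@@H:5]1C#N` C3-C1 forms and C9-C5 forms. C3-C7 drops to a single bond, C2-C9 drops to a single bond, and C1-C5 drops to a single bond, while C7-C2 rises to a double bond. At the transition state the reacting atoms form a ring of six atoms. The oxygen ends up as a bridge between C3 and C9.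

The forecaster reasoned that the oxygen ring must give up its cyclic stabilisation to react as a diene, so that the barrier should exceed that of an open-chain diene. It thought that the two cyano groups pull electron density out of the alkene and would make the addition feasible. The bromine was expected to counteract this slightly by drawing density from C3. For the reaction energy, the forecaster argued that two new single bonds replacing two pi bonds should release energy, but that the lost stabilisation would mute the release.

Now an energy is needed, and its convention comes with it: energies are given in electronic energy at ωB97M-V/def2-TZVP//B3LYP-D3(BJ)/def2-SVP in the gas phase, unless something else is named, and a barrier is counted from the separated molecules. The calculation finds a 16.4 kcal/mol barrier in electronic energy above the separated molecules at ωB97M-V/def2-TZVP//B3LYP-D3(BJ)/def2-SVP in the gas phase. The blind forecast of 20.0 kcal/mol for the barrier in electronic energy above the separated molecules at ωB97M-V/def2-TZVP//B3LYP-D3(BJ)/def2-SVP in the gas phase came out 3.6 kcal/mol too high. Across the whole step there is a reaction energy in electronic energy between the separate, relaxed molecules of the two sides at ωB97M-V/def2-TZVP//B3LYP-D3(BJ)/def2-SVP in the gas phase that comes to -15.4 kcal/mol. On this second quantity, the blind forecast of -16.0 kcal/mol for the reaction energy in electronic energy between the separate, relaxed molecules of the two sides at ωB97M-V/def2-TZVP//B3LYP-D3(BJ)/def2-SVP in the gas phase came out 0.6 kcal/mol too low, which counts as a hit.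

The same geometries can be evaluated at other levels: the barrier in electronic energy above the separated molecules in the gas phase, always with the saddle point and the minima on both sides as optimised at B3LYP-D3(BJ)/def2-SVP, comes to 14.2 kcal/mol at B3LYP-D3(BJ)/def2-SVP, 23.4 kcal/mol at B3LYP/6-31G(d), 17.5 kcal/mol at B3LYP-D3(BJ)/def2-TZVP, 13.9 kcal/mol at M06-2X/6-31G(d) and 16.4 kcal/mol at ωB97M-V/def2-TZVP. Each result can be set against the level of the geometry itself. To begin, going from B3LYP-D3(BJ)/def2-SVP to B3LYP/6-31G(d)//B3LYP-D3(BJ)/def2-SVP, in electronic energy in the gas phase, raises the barrier, counted from the separated molecules, by 9.2 kcal/mol. With the other basis set, going from B3LYP-D3(BJ)/def2-SVP to B3LYP-D3(BJ)/def2-TZVP//B3LYP-D3(BJ)/def2-SVP, in electronic energy in the gas phase, raises the barrier, counted from the separated molecules, by 3.3 kcal/mol. For the remaining functional, going from B3LYP-D3(BJ)/def2-SVP to M06-2X/6-31G(d)//B3LYP-D3(BJ)/def2-SVP, in electronic energy in the gas phase, moves the barrier, counted from the separated molecules, by 0.3 kcal/mol, which counts as about the same.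

The medium comes at the end. For acetonitrile, going from the gas phase to a conductor-like polarizable continuum model of acetonitrile at B3LYP-D3(BJ)/def2-SVP, in electronic energy, lowers the barrier, counted from the separated molecules, by 1.6 kcal/mol, and going from the gas phase to the SMD (solvation model based on density) continuum model of acetonitrile at B3LYP-D3(BJ)/def2-SVP, in electronic energy, lowers the barrier, counted from the separated molecules, by 1.5 kcal/mol. For toluene, going from the gas phase to a conductor-like polarizable continuum model of toluene at B3LYP-D3(BJ)/def2-SVP, in electronic energy, moves the barrier, counted from the separated molecules, by 0.8 kcal/mol, which counts as about the same, and going from the gas phase to the SMD (solvation model based on density) continuum model of toluene at B3LYP-D3(BJ)/def2-SVP, in electronic energy, moves the barrier, counted from the separated molecules, by 0.1 kcal/mol, which counts as about the same.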